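`C1CCC([C:5]([CH:4]=[C:7]=[O:6])=[O:8])C1.C[C:10]#[CH:9]>>C[c:10]1[c:7](=[O:6])[cH:4][c:5](C2CCCC2)[o:8][cH:9]1`

`c1cc([C:5]([CH:4]=[C:7]=[O:6])=[O:8])ccn1.C[C:10]#[CH:9]>>C[c:10]1[c:7](=[O:6])[cH:4][c:5](-c2ccncc2)[o:8][cH:9]1`

As drawn, from left to right, either reaction is a [4+2] cycloaddition of an alpha-oxoketene with an alkyne to a 4H-pyran-4-one.

One group is all that changes between the two drawings: the substituent on C5 is a cyclopentyl ring in the cyclopentyl member and a pyridine ring, joined through the carbon across from its nitrogen, in the 4-pyridyl member. Everything else is shared. Each starting molecule is a ketene, with C4 doubly bonded to C7 and C7 doubly bonded to O6, and C4 carries a ketone carbon, C5, with its oxygen O8. The partner in both reactions is propyne: C9 is the terminal alkyne carbon, with its hydrogen, and C10 carries the methyl group. Two bonds form, O8-C9 and C7-C10. C4-C7 drops to a single bond, C5-C4 rises to a double bond, O8-C5 drops to a single bond, and C9-C10 goes from a triple to a double bond. C5 itself gains no new bond to another atom and stands next to O8, which gains one. Each product is a pyranone, built on a six-membered ring. The ring runs from O8 through C9, C10, C7 and C4 to C5, with O6 as the ketone oxygen on C7 and the methyl group on C10.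

For either member a barrier is the height above the separated molecules; the energies at both levels rest on the geometries optimised at B3LYP-D3(BJ)/def2-SVP; every barrier below is an electronic energy in the gas phase; no lower barrier is named where the two lie within 1.0 kcal/mol.

The barriers at M06-2X/def2-TZVP are 27.1 kcal/mol for the cyclopentyl member and 25.1 kcal/mol for the 4-pyridyl member: the two lie 2.0 kcal/mol apart, and the 4-pyridyl member has the lower barrier.

At ωB97M-V/def2-TZVP, the cyclopentyl member has a barrier of 25.8 kcal/mol and the 4-pyridyl member one of 24.2 kcal/mol: the 4-pyridyl member has the lower one, by 1.6 kcal/mol.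

The cyclopentyl member's barrier moves by -1.3 kcal/mol from M06-2X/def2-TZVP to ωB97M-V/def2-TZVP, the 4-pyridyl member's by -0.9 kcal/mol; the gap, the 4-pyridyl member's barrier less the cyclopentyl member's, goes from -2.0 kcal/mol to -1.6 kcal/mol: a move of 0.4 kcal/mol.

Over 333 counted pairs, made of 229 reactions of this class, the median size of a barrier's move is 0.9 kcal/mol, that of a gap's move 0.3 kcal/mol; 0.5 kcal/mol or less holds for eight of ten gaps; counted over the 231 pairs whose gap is called at M06-2X/def2-TZVP: the same order at ωB97M-V/def2-TZVP in 212, the other order in none, too close to call in 19; this pair is among those counted.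

Where a further pair of the class comes in, take the gap at M06-2X/def2-TZVP as the estimate of the gap at ωB97M-V/def2-TZVP, usually to within 0.5 kcal/mol; a barrier by itself moves by 0.9 kcal/mol in the median, at least twice as far as a gap (0.3 kcal/mol); how true either level is lies outside these numbers.

With 0.4 kcal/mol, the move of this pair's gap lies within the 0.5 kcal/mol that eight of ten keep; the pair's order holds: the 4-pyridyl member has the lower barrier at M06-2X/def2-TZVP and at ωB97M-V/def2-TZVP.

How often such an estimate holds was counted on some computed cases of the class; for further cases it may hold less often.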